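`C[CH2:7]CC(O)[C:2](N)=[O:9]`

An amino group and a doubly bonded oxygen, O9, sit on C2, the carbonyl carbon of a primary amide, and next to C2 stands a carbon that carries a hydroxyl group and one hydrogen. C7 is a methylene carbon of the same open chain: it bears the terminal methyl group, H7 and one further hydrogen, and its other neighbour is a second methylene group, which links it to the hydroxyl-bearing carbon. The reaction as drawn is `C[CH2:7]CC(O)[C:2](N)=[O:9]>>C[CH:7]1CC(O)[C:2]1(N)[OH:9]`. What is called its class here: steps of two public data sets, computed anew, whose bonds form, break and change in order between the same elements and in the same pattern as this one's. All the reacting atoms, C2, O9, C7 and H7, belong to one molecule, and neither structure carries a formal charge. In the reactant, two carbons stand between C7 and C2: the second methylene group and the hydroxyl-bearing carbon. Two bonds form in this step, C7-C2 and O9-H7, and one breaks, C7-H7. H7 thus passes from C7 to O9, while C2-O9 drops to a single bond. The amino group stays on C2, the methyl group on C7, and the original hydroxyl group on its own carbon. At the saddle point, C7, C2, O9 and H7 form a ring of four atoms. The product is a cyclobutane, its ring of four carbons closed by the new C7-C2 bond. C2 now bears a new hydroxyl group, made up of O9 and the former H7, beside the amino group, and C7 keeps one hydrogen beside the methyl group. Barriers from the minimum at the reactant end of the path, in electronic energy, in the gas phase, on geometries optimised at B3LYP-D3(BJ)/def2-SVP. From M06-2X/def2-TZVP to ωB97M-V/def2-TZVP this step's barrier goes from 86.6 kcal/mol to 85.5 kcal/mol: by -1.1 kcal/mol. The class's own record, 95 steps computed alike: a median move of -0.4 kcal/mol, eight of ten from -1.8 kcal/mol to +0.6 kcal/mol: this step lies inside that span. Between M06-2X/def2-TZVP and ωB97M-V/def2-TZVP the class's median move is small, -0.4 kcal/mol: on a next step of this class computed alike it is the allowance that counts: 1.4 kcal/mol around the barrier at M06-2X/def2-TZVP with the median added, as in eight of ten or more of these steps. For this step the sum is 86.2 kcal/mol and the barrier at ωB97M-V/def2-TZVP 85.5 kcal/mol: 0.7 kcal/mol apart, within the allowance; without the median added the miss is 1.1 kcal/mol; this step is itself among the 95 steps counted.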